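`C[C:8](C#N)=[N+:3]=[N-:6].CN(c1ccccc1)[C:1]#[N:7]`

Two bonds have to be made, C8-C1 and N6-N7, and the drawing that demands them is `C[C:8](C#N)=[N+:3]=[N-:6].CN(c1ccccc1)[C:1]#[N:7]>>CN(c1ccccc1)[C:1]1=[N:7][N:6]=[N:3][C@:8]1(C)C#N`. As drawn, from left to right, this step is a 1,3-dipolar cycloaddition of a diazo compound to a cyano group. As drawn, no bond breaks outright: C8-N3 drops to a single bond, and C1-N7 goes from a triple bond to a double bond. N3 and N6 are drawn doubly bonded on both sides of the arrow.

Trust no label unread. C8 is the diazo carbon: it carries a methyl group, a cyano group and N3, and N6 is the end nitrogen beyond N3. C1 is the carbon of the other cyano group, bonded to N7 and to a nitrogen that bears a methyl group and a phenyl ring. In `C[C:8](C#N)=[N+:3]=[N-:6]` the formal charges sit on N3, positive, and N6, negative, and `CN([C:1]#[N:7])c1ccccc1` carries none. The product `CN([C:1]1=[N:7][N:6]=[N:3][C@:8]1(C)C#N)c1ccccc1` carries none either. Follow the atoms round: C1, N7, N6, N3, C8 and back to C1 make a ring of five atoms. The cyano group on C8 is drawn unchanged on both sides, and C8 ends with four neighbours: the methyl carbon, the cyano carbon, N3 and C1.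

All of that is bookkeeping from the drawing; the energies have to come from the calculation. The setting, unless another is named: electronic energy, B3LYP-D3(BJ)/def2-SVP, the gas phase, with a barrier measured from the complex of the two partners. The bond orders are of Wiberg's kind, in the IAO basis.

How long are C8-C1 and N6-N7 at a point on the climb, and what does the energy stand at there? 26% into the stretch of the path in which the bonds change, the electronic energy at B3LYP-D3(BJ)/def2-SVP in the gas phase stands at 30.9 kcal/mol above the complex of the two partners; C8-C1 is 2.29 Å long (bond order 0.20), N6-N7 is 2.21 Å long (0.19).

Where, on the way to C8-C1 and N6-N7, does the transition state lie? The transition state comes at 42% of the stretch of the path in which the bonds change. What does it cost to reach that transition state on the way to C8-C1 and N6-N7? The calculation gives a 33.9 kcal/mol barrier above the complex of the two partners, in electronic energy at B3LYP-D3(BJ)/def2-SVP in the gas phase. Beside it stands a 35.2 kcal/mol barrier above the complex of the two partners, in electronic energy at ωB97M-V/def2-TZVP//B3LYP-D3(BJ)/def2-SVP in the gas phase. Is that transition state early or late for C8-C1 and N6-N7, and by whose yardstick? At the transition state the two forming bonds stand, on average, at 37% of their change in bond order; under 40% counts as early and over 60% as late, so it is early; the per cent of the stretch measures something else, the place on the way. For C8-C1 and N6-N7, the path runs in one stage.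

Past the top, what has become of C8-C1 and N6-N7? 76% into the stretch of the path in which the bonds change, the electronic energy at B3LYP-D3(BJ)/def2-SVP in the gas phase stands at 19.1 kcal/mol above the complex of the two partners; C8-C1 is 1.71 Å long (bond order 0.80), N6-N7 is 1.76 Å long (0.79). The path goes on beyond the point at 76% of that stretch: the energy there is still 24.0 kcal/mol above the minimum at the product end of the path. The step as a whole has a -4.9 kcal/mol reaction energy between the minima at the two ends of the path, in electronic energy at B3LYP-D3(BJ)/def2-SVP in the gas phase.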